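How high is the barrier at this bond? I turn to the drawing.

`c1(c[c:5]([O:8]C(C)C)[c:6](-[c:7]2[c:2](cc3c(ccc(=O)o3)[cH:4]2)[O:9]C)[c:1]2[o:10]c(-c3ccccc3)cc(=O)c21)OC(C)C`

I read the moving part first. It is C7-C6, and it ties C7 of the coumarin unit to C6 of the flavone unit. The motion is the passage of two joined aromatic rings through a common plane. I list the neighbours. Of the four atoms beside the axis, C5 bears an ether oxygen, C1 belongs to a fused ring, C2 bears a methoxy group and C4 bears a hydrogen. The neural network potential OrbMol v2 produced energies and coordinates. I run the motion in my head. In the flat form C2 lines up with C1, and C4 with C5.

The forecaster reasoned that the oxygens flanking the bond forced the rings far out of plane at the start, while some conjugation and weak contacts between oxygen lone pairs and the opposite ring pulled the twist a little below perpendicular. The forecaster judged the meeting of O9 and O10 the costly contact, a mix of crowding and lone-pair repulsion. O10 was locked in its fused ring, though the methoxy group could turn its methyl away and O9 could bend outward. The passage of H4 by O8 looked milder, perhaps even weakly attractive, yet the isopropyl group had to point away toward the neighbouring ring hydrogen and left some strain. The central bond was thought likely to stretch, and the ring bonds at C6 and C7 to splay and bow. With only hydrogen at one flanking position, the forecaster settled on a moderate barrier, enough for slow rotation but below what four flanking groups gave.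

Now I open the calculation. I start with the shape. In the first minimum the angle between the two ring planes is about 65°, at the transition state 11°, in the second minimum about 70°. The forecast of 74° for the twist at the start was about 9° too wide. Next I read the geometry around the bond. C7-C6 runs from 1.48 Å through 1.52 Å at the saddle to 1.48 Å. The angle C2-C7-C6 runs from 120° in the first minimum to 130° in the transition state and to 120° in the second minimum. The torsion angle C2-C7-C6-C5 is 174° in the transition structure. Now the contacts. On the edge where C2 faces C1, the closest contact at the saddle point is O9···O10 at 2.41 Å. Where C4 passes C5, H4···O8 closes to 1.98 Å at the saddle. Gas-phase electronic energy is meant, counted from the starting form. I find a climb of 28.6 kcal/mol to the saddle point. The path began from one initial conformer. The guess for the barrier, 17.0 kcal/mol, was 11.6 kcal/mol too low. I add a line on the method. The potential was built to copy ωB97M-V/def2-TZVPD. I check the two ends. The end minus the start comes to 0.3 kcal/mol, and the two count as level. One last note for my own file. The passage with C2 facing C5 was not computed.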